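Question: for the addition of `CCOC(=O)C#[N+][O-]` to `C=C(C)C`, how high is the barrier of the ring closure, and how does that number depend on the level at which it is evaluated?

Answer. Start from the structures as drawn, `CCOC(=O)[C:4]#[N+:6][O-:8].C[C:9](C)=[CH2:1]>>CCOC(=O)[C:4]1=[N:6][O:8][CH2:1][C:9]1(C)C`. In `CCOC(=O)[C:4]#[N+:6][O-:8]` the carbon C4 carries the ethyl ester group and is triply bonded to N6, which bears a formal positive charge; O8, bonded to N6, bears the formal negative charge. In `C[C:9](C)=[CH2:1]` the alkene carbon C9 carries two methyl groups, while C1 is an unsubstituted methylene end. The product `CCOC(=O)[C:4]1=[N:6][O:8][CH2:1][C:9]1(C)C` contains a five-membered ring. Two bonds form: C4-C9 is a new bond, and O8-C1 is a new bond as well. The bond C4-N6 drops to a double bond, and C9-C1 drops to a single bond. At the saddle point the reacting atoms form a ring of five atoms, namely C4, N6, O8, C1 and C9.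

The saddle point and the minima on both sides were optimised at B3LYP-D3(BJ)/def2-SVP; every other level enters as single points on those geometries. What does the barrier amount to at the geometry's own level, and what does each of the other levels make of it?

A convention is needed before any energy: unless something else is named, an energy here is an electronic energy at B3LYP-D3(BJ)/def2-SVP in the gas phase, and a barrier is counted from the separated molecules. The optimisation level yields a 9.7 kcal/mol barrier in electronic energy above the separated molecules at B3LYP-D3(BJ)/def2-SVP in the gas phase, along with a reaction energy in electronic energy between the separate, relaxed molecules of the two sides at B3LYP-D3(BJ)/def2-SVP in the gas phase that comes to -44.5 kcal/mol.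

Take the same functional name without the added term next. On those geometries the calculation gives a 17.4 kcal/mol barrier in electronic energy above the separated molecules at B3LYP/def2-SVP//B3LYP-D3(BJ)/def2-SVP in the gas phase. As for the shift, set against B3LYP-D3(BJ)/def2-SVP, B3LYP/def2-SVP//B3LYP-D3(BJ)/def2-SVP raises the barrier, counted from the separated molecules, by 7.7 kcal/mol, both in electronic energy in the gas phase.

Next, the other basis set. Here the result is a 13.0 kcal/mol barrier in electronic energy above the separated molecules at B3LYP-D3(BJ)/def2-TZVP//B3LYP-D3(BJ)/def2-SVP in the gas phase. In this case, set against B3LYP-D3(BJ)/def2-SVP, B3LYP-D3(BJ)/def2-TZVP//B3LYP-D3(BJ)/def2-SVP raises the barrier, counted from the separated molecules, by 3.3 kcal/mol, both in electronic energy in the gas phase.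

Then come three levels with other functional names. One finds a 10.4 kcal/mol barrier in electronic energy above the separated molecules at PBE0-D3(BJ)/def2-SVP//B3LYP-D3(BJ)/def2-SVP in the gas phase, and set against B3LYP-D3(BJ)/def2-SVP, PBE0-D3(BJ)/def2-SVP//B3LYP-D3(BJ)/def2-SVP moves the barrier, counted from the separated molecules, by 0.6 kcal/mol, which counts as about the same, both in electronic energy in the gas phase. On the same geometries the next level has a 13.0 kcal/mol barrier in electronic energy above the separated molecules at M06-2X/6-31G(d)//B3LYP-D3(BJ)/def2-SVP in the gas phase, and set against B3LYP-D3(BJ)/def2-SVP, M06-2X/6-31G(d)//B3LYP-D3(BJ)/def2-SVP raises the barrier, counted from the separated molecules, by 3.3 kcal/mol, both in electronic energy in the gas phase. The remaining level returns a 15.1 kcal/mol barrier in electronic energy above the separated molecules at ωB97M-V/def2-TZVP//B3LYP-D3(BJ)/def2-SVP in the gas phase, and set against B3LYP-D3(BJ)/def2-SVP, ωB97M-V/def2-TZVP//B3LYP-D3(BJ)/def2-SVP raises the barrier, counted from the separated molecules, by 5.3 kcal/mol, both in electronic energy in the gas phase. Outside that comparison, ωB97M-V/def2-TZVP, which benchmarks usually find more accurate, gives this step a reaction energy of -51.6 kcal/mol on the same geometries.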